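What could be seen before any calculation? The drawn structures, the bonds that change, the level and the medium. The energies and lengths of the path lay out of sight. The step as drawn is `COC(=O)[C:4](/[CH:2]=[CH:5]/c1cccc([N+](=O)[O-])c1)=[N+:1]=[N-:6]>>COC(=O)[C:4]1=[CH:2][C@@H:5](c2cccc([N+](=O)[O-])c2)[N:6]=[N:1]1`. On the left, C4 carries the ester group and the diazo unit, with N1 bound to C4 and N6 at the terminus. C4 is also joined to C2, and C2 is doubly bonded to C5, which bears the aryl ring with its nitro group. On the right, the product holds a five-membered ring. The drawing shows one new bond, C5-N6, and breaks none. Along with it, C2-C4 rises to a double bond, and C5-C2 and N1-C4 each drop to a single bond. As drawn, from left to right, this step is a 1,5-electrocyclisation of a vinyldiazo compound to a 3H-pyrazole.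

What can be argued from the structures alone? The forecaster reasoned that the price would lie in reorganising the pi electrons and in bringing the diazo group and the alkene into a coplanar arrangement. It reasoned that the ester group on C4 should make the terminal nitrogen less nucleophilic and raise the barrier slightly. The forecaster argued that the aryl group with its nitro substituent should make C5 a better acceptor and partially compensate. It thought that part of the conjugation across the diazo, alkene and aryl units would be lost on closure and would add to the barrier. The forecaster assumed that the reactant minimum would be the extended conformer, with a conformational penalty included in the barrier. The forecaster judged that these items would come to one figure for the barrier. The forecaster expected the C5-N6 distance at the saddle point to exceed that of the final single bond. It judged that the transition state would be central, roughly midway in bond-forming progress.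

Each of these claims needs checking. Is there a single saddle point between the two ends? The path has a single stage, and the transition state carries a single imaginary frequency of 338i cm-1.

Energies need a convention before they mean anything: energies are given in electronic energy at ωB97M-V/def2-TZVP//B3LYP-D3(BJ)/def2-SVP in the gas phase, unless something else is named, and a barrier is counted from the reactant at its lowest located minimum. Does closing the ring pay at all? For the two sides the calculation gives a reaction energy in electronic energy between the separate, relaxed molecules of the two sides at ωB97M-V/def2-TZVP//B3LYP-D3(BJ)/def2-SVP in the gas phase that comes to -1.6 kcal/mol. And how high is the pass between them? The climb to the saddle point comes out as a barrier of 28.4 kcal/mol in electronic energy above the reactant at its lowest located minimum at ωB97M-V/def2-TZVP//B3LYP-D3(BJ)/def2-SVP in the gas phase. The blind forecast of 22.0 kcal/mol for the barrier in electronic energy above the reactant at its lowest located minimum at ωB97M-V/def2-TZVP//B3LYP-D3(BJ)/def2-SVP in the gas phase came out 6.4 kcal/mol too low.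

Where does the new bond stand on the way? A yardstick comes from the closed ring, which has C5-N6 at 1.49 Å at the product end of the path. At the saddle point the optimised structure has C5-N6 at 2.17 Å at the transition state. The forecast of 2.25 Å for C5-N6 came out 0.08 Å too long, which counts as a hit.

The look of the transition state remains to be settled, and a distance alone gives no scale for that. By bond order is meant the Wiberg bond order in the IAO basis, by charge the IAO charge, at B3LYP-D3(BJ)/def2-SVP. The saddle point shows C5-N6 with a bond order of 0.43 at the transition state, beside C2-C4 with a bond order of 1.47 and C5-C2 with a bond order of 1.32. The diazo end of the chain has N1-N6 with a bond order of 2.14. How far has the new bond come? C5-N6 has made 40% of its change in bond order. On where the saddle point sits along the path, the blind forecast that the transition state would be central holds: the saddle point is central.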